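I start with what the forecaster had. It had the two structures, the bonds that change, the level and the medium. It had no number from the calculation, neither an energy nor a length. I read the drawing from the same seat.

The step as drawn is `CO[C:5](=O)[C@@:2]1(C)[CH:9]=[CH:7][C:6](Cl)=[CH:1]1>>CO[C:5](=O)[C@H:1]1[C:2](C)=[CH:9][CH:7]=[C:6]1Cl`.

As drawn, from left to right, this step is a [1,5]-sigmatropic shift of an acyl group around a cyclopentadiene ring.

I walk the ring. Five carbons make it up: C1, C2, C9, C7 and C6. In the reactant C2 is the quaternary centre. It carries the methyl group and the ester group, whose carbonyl carbon is C5. C1 is the ring carbon next to C2 and bears a hydrogen. C6 bears the chlorine. The two ring double bonds are C1-C6 and C7-C9.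

Now the bookkeeping, and I commit to it. C5-C2 breaks. C5-C1 forms. C2-C9 rises to a double bond. C6-C7 rises to a double bond as well. C1-C6 drops to a single bond. C7-C9 drops to a single bond. In the product C1 holds the ester group and its hydrogen. C2 keeps the methyl group and is now a double-bond carbon. I keep that list and go on.

Next comes what one would expect from these structures. The forecaster reasoned that C5 would be electrophilic. The forecaster thought that its empty pi orbital would accept electron density from the ring diene in the bridging geometry. That participation should bring the barrier below that of a methyl or hydrogen migration. The forecaster guessed a value for the barrier from there. The forecaster pictured the bond being made and the bond being broken developing in concert. It concluded that the transition state would be central, with C5 roughly midway between C1 and C2. The forecaster expected both partial bonds to be long. It guessed that the breaking bond C5-C2 would be marginally shorter than the forming bond C5-C1.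

Now the calculation, and I want the geometry before any energy. I take the forming bond. Its end point is a C5-C1 distance of 1.52 Å at the product end of the path. The calculation then has a C5-C1 distance of 1.83 Å at the transition state. The forecast of 2.22 Å for C5-C1 proved 0.39 Å too long.

The bond that breaks comes next. Its starting point is a C5-C2 distance of 1.54 Å at the reactant end of the path. The optimised structure then shows a C5-C2 distance of 1.85 Å at the transition state. The forecast of 2.16 Å for C5-C2 proved 0.31 Å too long.

How high is the climb? I fix the convention for that question: unless something else is named, barriers are counted from the reactant at its lowest located minimum and given in electronic energy, in the gas phase, at ωB97M-V/def2-TZVP//B3LYP-D3(BJ)/def2-SVP. I ask straight away what a change of medium does. At B3LYP-D3(BJ)/def2-SVP, in electronic energy, the SMD (solvation model based on density) continuum model of acetonitrile in place of the gas phase moves the barrier, counted from the reactant at its lowest located minimum, by 0.2 kcal/mol: the two values count as about the same. At B3LYP-D3(BJ)/def2-SVP, in electronic energy, the SMD (solvation model based on density) continuum model of toluene in place of the gas phase moves the barrier, counted from the reactant at its lowest located minimum, by 0.1 kcal/mol: the two values count as about the same.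

I go on to the barrier across the methods. One set of structures, the saddle point and the minima on both sides as optimised at B3LYP-D3(BJ)/def2-SVP, gives a barrier in electronic energy above the reactant at its lowest located minimum in the gas phase of 28.2 kcal/mol at B3LYP-D3(BJ)/def2-SVP, 27.9 kcal/mol at B3LYP/6-31G(d), 28.1 kcal/mol at M06-2X/6-31G(d), 30.2 kcal/mol at ωB97X-D/6-311+G(d,p) and 30.7 kcal/mol at ωB97M-V/def2-TZVP. The blind forecast of 26.0 kcal/mol for the barrier in electronic energy above the reactant at its lowest located minimum at ωB97M-V/def2-TZVP//B3LYP-D3(BJ)/def2-SVP in the gas phase proved 4.7 kcal/mol too low.

What about the far side of the climb? The calculation sets the step at a -2.7 kcal/mol reaction energy in electronic energy between the reactant and the product, each at its lowest located minimum at ωB97M-V/def2-TZVP//B3LYP-D3(BJ)/def2-SVP in the gas phase.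

That leaves the look of the saddle point. I need a yardstick for the bonds: by bond order is meant the Wiberg bond order in the IAO basis, by charge the IAO charge, at B3LYP-D3(BJ)/def2-SVP. I begin with the two bonds at C5. The calculation has a C5-C1 bond order of 0.47 at the transition state and a C5-C2 bond order of 0.46. Then I go around the ring. There I read a C2-C9 bond order of 1.30 and a C6-C7 bond order of 1.39. Beside them stand a C1-C6 bond order of 1.31 and a C7-C9 bond order of 1.46.

How far have the two bonds at C5 come? C5-C1 has made 49% of its change in bond order, and C5-C2 has made 50% of its change in bond order. C5-C2 and C5-C1 are about equally far along at the transition state. I also note a synchronicity of 0.99 at the transition state. Then the whole path. Along the path the bonds change in one stage, and along the path C5-C2 and C5-C1 change together. On average the two forming and breaking bonds stand at 50% of their change in bond order at the transition state.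

On the position of the saddle point: the blind forecast that the transition state would be central holds: the saddle point is central.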